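Two molecules stand on the left of the step and one on the right: `C1CO[B:5]([CH2:4][C:9]#[CH:7])O1.CC[CH:1]=[O:2]>>CC[C@H:1]([CH:7]=[C:9]=[CH2:4])[O:2][B:5]1OCCO1`. In the boron compound `[CH:7]#[C:9][CH2:4][B:5]1OCCO1`, the methylene carbon C4 sits between the boron atom B5 and the alkyne carbon C9, and C7 is the terminal alkyne carbon, bearing a hydrogen. The ring that holds the boron in this molecule has five members: boron, two oxygens and two carbons. In the aldehyde `CC[CH:1]=[O:2]`, the carbonyl carbon C1 carries an ethyl group. The right side is the single molecule `C=C=C[C@@H](CC)OB1OCCO1`, an allene with a boron-bearing oxygen on the carbon next to its substituted end.

As drawn, from left to right, this step is a propargylboration of an aldehyde, in which the far end of the triple bond takes the carbonyl carbon over a ring of six.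

Two bonds are new on the product side: C7-C1 joins the alkyne terminus to the carbonyl carbon, and B5-O2 joins the boron to the carbonyl oxygen. One bond is gone, for C4-B5 breaks. C9-C4, single on the left, rises to a double bond. C7-C9, triple on the left, is drawn double on the right, with C9 as the middle carbon of the allene and C4 as its methylene end. O2-C1 drops to a single bond. C1 is drawn on the right as a stereocentre with one defined configuration.

A single level serves throughout, B3LYP-D3(BJ)/def2-SVP in the gas phase, for geometries and harmonic frequencies too; throughout this class two molecules become one; both reaction energies are differences between the separate, relaxed molecules of the two sides, product side less reactant side; each species counts as an ideal gas at 1 atm, 298.15 K; what is called the entropy term is minus the temperature times the change of entropy: plus where entropy is lost, minus where it is gained. This step's reaction energy is -45.1 kcal/mol in electronic energy and -28.0 kcal/mol in free energy: a correction of +17.1 kcal/mol. The entropy term, taken alone, is +14.4 kcal/mol: joining two molecules into one turns translation and rotation into vibration; beside the entropy term stands +2.7 kcal/mol of zero-point energy and thermal enthalpy. Class aside, over 30,148 computed steps in which two molecules become one, none larger than 28 non-hydrogen atoms, the median of the corrections is +18.1 kcal/mol and four in five fall between +16.0 kcal/mol and +19.8 kcal/mol; so the rule by the count of molecules reads, for a step of no known class: its electronic reaction energy plus 18.1 kcal/mol, with 2.1 kcal/mol as the margin. The margin is too narrow for some kinds of joining, though, whose correction is only about 15 kcal/mol. For the 48 steps counted in this class alone the correction has a median of +16.4 kcal/mol and spans +14.9 kcal/mol to +17.6 kcal/mol in four cases of five; this step's own correction lies inside that range. The class's own rule puts the reaction energy in free energy of a further step of the class at its electronic reaction energy plus 16.4 kcal/mol, margin 1.5 kcal/mol, and at least four in five of the counted corrections lie that near the median; such a margin covers the correction alone and says nothing of how accurate either reaction energy is. Here the rule by the count of molecules yields -27.0 kcal/mol and the calculation -28.0 kcal/mol: a gap of 1.0 kcal/mol, inside that rule's margin of 2.1 kcal/mol. By the class's rule the estimate is -45.1 kcal/mol plus 16.4 kcal/mol, or -28.7 kcal/mol: a gap of 0.7 kcal/mol to the computed -28.0 kcal/mol, inside that rule's margin of 1.5 kcal/mol; on this step the class's rule is the closer of the two.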